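The groups on and next to the reacting atoms can be read off the reaction as drawn: `CC(=O)[C@@:5](C)([CH3:6])[S@@:3](C)=[O:4]>>CC(=O)[C:5](C)=[CH2:6].C[S:3][OH:4]`. The step drawn here, read from left to right, is a sulfoxide syn elimination.

In the reactant `CC(=O)C(C)(C)[S@@](C)=O`, C5 is a quaternary carbon with four neighbours: the carbonyl carbon of an acetyl group, an unlabelled methyl group, the methyl carbon C6 and the sulfur S3. C6 bears three hydrogens, and one of them is H6. S3 is bonded to C5, to a methyl group of its own and to O4, which is drawn with a double bond to sulfur and carries no hydrogen. S3 is drawn with a defined configuration. No formal charge appears on any atom. Along the drawn bonds, H6 and O4 are linked through C6, C5 and S3. The acetyl group stands next to C5, and none of its bonds is on the list of those that change.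

Two bonds break in this step, H6-C6 and C5-S3. One bond forms, H6-O4. C6-C5, a single bond in the reactant, rises to a double bond. One molecule thus gives two. In `[CH2:6]=[C:5](C)C(C)=O` the new feature is the double bond between C5 and C6: C5 has lost sulfur and keeps the acetyl group and the unlabelled methyl group, while C6 is now a methylene end. In `C[S:3][OH:4]` the sulfur S3 keeps its methyl group, and O4 is drawn with a single bond to sulfur and bears the former H6.

The geometries come from B3LYP-D3(BJ)/def2-SVP; the barriers, electronic energies in the gas phase, count from the reactant at its lowest located minimum. This step's barrier is 31.9 kcal/mol at M06-2X/def2-TZVP and 33.3 kcal/mol at ωB97M-V/def2-TZVP: it moves by +1.4 kcal/mol. For that change the class's median is +1.6 kcal/mol over 48 steps computed alike; eight of ten lie between +1.1 kcal/mol and +1.8 kcal/mol; this step lies inside that span. For a next step of this class computed alike: add the class's median to the barrier at M06-2X/def2-TZVP and allow for 0.5 kcal/mol: in eight of ten or more of these steps the sum lay that near the barrier at ωB97M-V/def2-TZVP. On this step itself 31.9 kcal/mol with the median added gives 33.5 kcal/mol, 0.2 kcal/mol from the 33.3 kcal/mol at ωB97M-V/def2-TZVP: within that allowance; with nothing added the two barriers lie 1.4 kcal/mol apart; this step is itself among the 48 steps counted.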